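Start with what you can read off the drawings. In `[CH:7]#[N+:3][O-:8]` you have three atoms in a row: C7 carries one hydrogen, N3 sits in the middle with a formal positive charge, and O8 stands at the other end with a formal negative charge. Now look at `CC(C)(C)C(=O)[CH:2]=[CH2:9]`. Its two alkene carbons are C2 and C9. C2 carries a carbonyl carbon, and that carbon bears a tert-butyl group. C9 is a plain methylene end. Notice that C2 is the one reacting atom with a group other than hydrogen on it.

What has to happen? Each end of the three-atom row must bond to one alkene carbon, and a ring of five atoms closes. Both paths make one new carbon-carbon bond and one new carbon-oxygen bond, and in both C2-C9 drops to a single bond and C7-N3 drops to a double bond. How many ways can the two molecules meet? Two. On the path named substituted carbon at carbon, C7 bonds to C2 and O8 bonds to C9: `[CH:7]#[N+:3][O-:8].CC(C)(C)C(=O)[CH:2]=[CH2:9]>>CC(C)(C)C(=O)[C@@H:2]1[CH:7]=[N:3][O:8][CH2:9]1`. On the path named substituted carbon at oxygen, C7 bonds to C9 and O8 bonds to C2: `[CH:7]#[N+:3][O-:8].CC(C)(C)C(=O)[CH:2]=[CH2:9]>>CC(C)(C)C(=O)[C@H:2]1[O:8][N:3]=[CH:7][CH2:9]1`. In `CC(C)(C)C(=O)[C@@H:2]1[CH:7]=[N:3][O:8][CH2:9]1` the carbon with the acyl group is bonded to C7, and in `CC(C)(C)C(=O)[C@@H:2]1[CH2:9][CH:7]=[N:3][O:8]1` it is bonded to O8. Each transition state has its reacting atoms in a ring of five atoms, and in each the ketone's carbonyl group is s-cis to the C2-C9 double bond.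

What should you expect from the drawings? The forecaster mistook C7 for the nucleophilic end of the row, which in a nitrile oxide like this one is the oxygen. It reasoned from that mistake that O8 would be the less nucleophilic end. The forecaster argued that the ketone would make C9 the electrophilic site of the alkene. On those premises, the forecaster expected that pairing C7 with C9 and O8 with C2 would give the best orbital match. It reasoned that the other pairing would be electronically less favourable and would bring C7 into closer contact with the acyl group. The forecaster expected that the substituted carbon at oxygen path would have the lower barrier. It guessed a size for the gap as well.

Now to the calculation, where energies are given in electronic energy at ωB97M-V/def2-TZVP//B3LYP-D3(BJ)/def2-SVP in the gas phase, unless something else is named, and a barrier is counted from the separated molecules. The blind forecast that the substituted carbon at oxygen path would have the lower barrier holds: the barrier in electronic energy above the separated molecules at ωB97M-V/def2-TZVP//B3LYP-D3(BJ)/def2-SVP in the gas phase on the substituted carbon at carbon path, 12.8 kcal/mol, is higher than that on the substituted carbon at oxygen path, 10.1 kcal/mol. And the size of the gap? The blind forecast of 2.0 kcal/mol for the gap by which the substituted carbon at oxygen path would lie below the other, both barriers taken in electronic energy above the separated molecules at ωB97M-V/def2-TZVP//B3LYP-D3(BJ)/def2-SVP in the gas phase, came out 0.7 kcal/mol too small, which counts as a hit.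

Where does that leave the two paths? The substituted carbon at oxygen path is favoured over the substituted carbon at carbon path, of the paths computed, and the barrier in electronic energy above the separated molecules at ωB97M-V/def2-TZVP//B3LYP-D3(BJ)/def2-SVP in the gas phase of the substituted carbon at oxygen path lies 2.7 kcal/mol below that of the substituted carbon at carbon path.

Now you can open up the two transition states. One convention comes next: the bond orders are of Wiberg's kind, in the IAO basis, at B3LYP-D3(BJ)/def2-SVP. How far has each new bond come? Take the substituted carbon at carbon path: C7-C2 has made 29% of its change in bond order at the transition state of the substituted carbon at carbon path, and O8-C9 has made 29% of its change in bond order. C7-C2 and O8-C9 are about equally far along at the transition state of the substituted carbon at carbon path. Turn now to the substituted carbon at oxygen path: C7-C9 has made 32% of its change in bond order at the transition state of the substituted carbon at oxygen path, and O8-C2 has made 18% of its change in bond order. And the balance of the forming bonds across the two paths? The synchronicity at the transition state of the substituted carbon at carbon path, 1.00, is larger than that at the transition state of the substituted carbon at oxygen path, 0.73.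

Where on the way do the transition states stand? The transition state is early in both paths, and the mean share of their change in bond order that the two forming bonds have made at the transition state of the substituted carbon at carbon path, 29%, and that at the transition state of the substituted carbon at oxygen path, 25%, are about the same.

You can also set the two products side by side: the reaction energy in electronic energy between the separate, relaxed molecules of the two sides at ωB97M-V/def2-TZVP//B3LYP-D3(BJ)/def2-SVP in the gas phase on the substituted carbon at carbon path, -46.0 kcal/mol, is higher than that on the substituted carbon at oxygen path, -48.6 kcal/mol. Then you have a second pair of barriers to read beside the pair you met above: the barrier in electronic energy above the separated molecules at B3LYP-D3(BJ)/def2-SVP in the gas phase on the substituted carbon at oxygen path, 5.1 kcal/mol, is lower than that on the substituted carbon at carbon path, 8.8 kcal/mol.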